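What can be read off the drawing before any number is asked for? The reactant `O=[CH:3][C@@H:9]1NC[C@@H:4]1[OH:8]` is a four-membered ring holding one nitrogen. Ring carbon C9 carries a formyl group, whose carbon is C3. The neighbouring ring carbon C4 carries the hydroxyl oxygen O8. C9 is also bonded to the ring nitrogen. The products are `C1N[CH:9]=[CH:4]1` and `O=[CH:3][OH:8]`.

Which bonds must change? O8-C3 forms. C9-C3 breaks, and O8-C4 breaks. C4-C9 rises to a double bond. The reacting atoms C3, C9, C4 and O8 form a ring of four atoms at the transition state.

What would one expect without a calculation? The forecaster reasoned that a four-centre array of this kind would be electronically disfavoured and cramped. It reasoned that a carbon-carbon double bond developing inside a small ring should add to the cost. The forecaster thought that the pairing of the formyl carbon with the oxygen lone pair, and the strength of the new carbon-oxygen bond, should take some of that cost back. On the two breaking bonds, the forecaster judged C9-C3 to be weak and expected it to be stretched a long distance. The forecaster pictured O8-C4 as stiffer and expected it to keep a greater share of its bonding at the saddle point, so that C9-C3 would be the further along.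

Bond orders (Wiberg, IAO basis) and IAO charges are ours, at B3LYP-D3(BJ)/def2-SVP on the geometries of the data set of Grambow, Pattanaik and Green, as is any energy named at that level. The saddle point and the energies at B97-D3/def2-mSVP are that set's own: electronic energies in the gas phase, each side as the set optimised it, the molecules of a side together as one complex. The set checked that the motion of the imaginary mode fits the bonds that change, and it reports no path followed down from the saddle point.

How long are the three bonds at the saddle point? The optimised structure has O8-C3 at 1.61 Å and C9-C3 at 1.84 Å and O8-C4 at 2.05 Å at the transition state. For reference, the same two breaking bonds show C9-C3 measuring 1.52 Å in the reactant and O8-C4 measuring 1.41 Å. On the carbon-carbon distance, the blind forecast of 2.05 Å for C9-C3 at the transition state was 0.21 Å too long. The forecast of 1.95 Å for O8-C4 was 0.10 Å too short, which counts as a hit.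

A length alone does not say how much bonding is left, and bond orders have to be asked. Here the bond order of C9-C3 at the transition state, 0.54, is larger than that of O8-C4, 0.29. In shares of the change, C9-C3 stands at 44% of its change in bond order at the transition state, and O8-C4 stands at 71% of its change in bond order. As to these two breaking bonds, the blind forecast that C9-C3 would be further along than O8-C4 at the transition state does not hold: at the transition state, C9-C3 is less advanced than O8-C4. For the forming bond, O8-C3 stands at 61% of its change in bond order at the transition state. Does the ring bond respond? The calculation gives a C4-C9 bond order of 1.25.

Which side does the saddle point look like? By the bond orders, on average the three forming and breaking bonds stand at 59% of their change in bond order, and the transition state is central.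

How high is the climb? The data set has a 52.7 kcal/mol barrier above the reactant. Concerning that height, the blind forecast of 52.0 kcal/mol for the barrier was 0.7 kcal/mol too low, which counts as a hit. How do the two sides compare? Between them stands a reaction energy of 2.2 kcal/mol. The way back meets a reverse barrier above the products' complex that comes to 50.5 kcal/mol.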